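On seeing `CC[CH:1]=[N+:6]=[N-:2].C[C:3]#[C:5]CC#N>>CC[C@H:1]1[N:6]=[N:2][C:3](C)=[C:5]1CC#N`, the forecaster reasoned that the two ends of the diazo compound would differ. The step drawn here, read from left to right, is a 1,3-dipolar cycloaddition of a diazo compound to an alkyne. Before anything can be weighed, the atoms need names: partner A is `CC[CH:1]=[N+:6]=[N-:2]`, which bears C1, N2 and N6, and partner B is `C[C:3]#[C:5]CC#N`, which bears C3 and C5. In partner A the chain runs C1, N6, N2, and C1 carries a hydrogen and an ethyl group. In partner B a triple bond joins C3 and C5, with a methyl group on C3 and a cyanomethyl group on C5. Two bonds must form, C1-C5 and N2-C3. The product, `CC[C@H:1]1[N:6]=[N:2][C:3](C)=[C:5]1CC#N`, is a five-membered ring running C1, N6, N2, C3, C5, and its C5-C3 is drawn as a double bond, while C1-N6 has dropped from a double to a single bond.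

What could be said from the drawing alone? The forecaster reasoned that C1 would be the more nucleophilic end. It thought that the cyanomethyl group would make C5 the slightly more electrophilic alkyne carbon, which is probably mistaken, since such a group tends to make the far carbon, C3, the more electrophilic one. The forecaster judged that the cyano group would activate only weakly across its methylene. The ethyl group on C1 should help the addition a little. The methyl group on C3 should deactivate mildly. The forecaster concluded that the barrier would stand somewhat above that of an unsubstituted dipole with a terminal alkyne. It expected a strongly exothermic step, since two sigma bonds would form at the expense of two pi bonds. The forecaster inferred that the transition state should be early, with both forming bonds still long. It expected C1-C5 to be the more advanced bond and N2-C3 to be noticeably longer.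

Each of those items now needs a number. How does the path get from the separate partners to the ring? The path runs in one stage, and its saddle point carries a single imaginary frequency of 417i cm-1. How wide is the carbon-carbon contact at that point? The optimised structure has C1-C5 at 2.27 Å at the transition state. The forecast of 2.25 Å for C1-C5 turned out 0.02 Å too short, which counts as a hit. The contact between nitrogen and carbon is the next thing to check, and the calculation has N2-C3 at 2.34 Å. The forecast of 2.45 Å for N2-C3 turned out 0.11 Å too long, which counts as a hit. Those lengths mean little without an end point. Where does the path finish? It finishes with C1-C5 at 1.50 Å at the product end of the path and N2-C3 at 1.44 Å.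

A length is one measure of a bond, and a sceptic wants a second. Charges are IAO charges and bond orders are Wiberg bond orders in the IAO basis, at B3LYP-D3(BJ)/def2-SVP. The saddle point has a bond order of 0.29 for C1-C5 at the transition state and a bond order of 0.24 for N2-C3. Inside the partners the same structure has a bond order of 2.50 for C5-C3, a bond order of 1.31 for C1-N6 and a bond order of 2.29 for N6-N2. How far have the forming bonds come? C1-C5 has covered 29% of the way to its product bond order, and N2-C3 has covered 22% of the way to its product bond order. On average the two forming bonds stand at 25% of their change in bond order. As to where the saddle point lies along the path, the blind forecast that the transition state would be early holds: the saddle point is early.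

Does charge cross between the partners at that point? Partner A has given up 0.12 e of charge at the transition state, and partner B has taken up 0.12 e of charge at the transition state. Which pair of frontier orbitals stands closer? The gap from the HOMO of partner A to the LUMO of partner B at B3LYP-D3(BJ)/def2-SVP, 6.0 eV, is smaller than the gap from the HOMO of partner B to the LUMO of partner A at B3LYP-D3(BJ)/def2-SVP, 6.3 eV.

Only now can energies be asked about. Unless the sentence names something else, read every energy as electronic energy at ωB97M-V/def2-TZVP on geometries from B3LYP-D3(BJ)/def2-SVP in the gas phase and every barrier as measured from the separated molecules. What does it cost to bend each partner into its shape at the saddle point? The electronic distortion energy of partner B at B3LYP-D3(BJ)/def2-SVP in the gas phase, 11.9 kcal/mol, is smaller than that of partner A, 15.3 kcal/mol. Does that bookkeeping close? The 15.3 kcal/mol of electronic energy to distort partner A, the 11.9 kcal/mol of electronic energy to distort partner B and the electronic interaction energy of -17.0 kcal/mol between them add up to the barrier of 10.2 kcal/mol in electronic energy above the separated molecules at B3LYP-D3(BJ)/def2-SVP in the gas phase. What does the whole step release? The calculation gives a reaction energy that comes to -60.3 kcal/mol in electronic energy between the separate, relaxed molecules of the two sides at ωB97M-V/def2-TZVP//B3LYP-D3(BJ)/def2-SVP in the gas phase. Does a surrounding medium change the climb? At B3LYP-D3(BJ)/def2-SVP, in electronic energy, the SMD (solvation model based on density) continuum model of acetonitrile in place of the gas phase raises the barrier, counted from the separated molecules, by 2.4 kcal/mol. How firm is the height itself from one method to another? Level after level on the same structures (the saddle point and the minima on both sides, from B3LYP-D3(BJ)/def2-SVP), the barrier in electronic energy above the separated molecules in the gas phase reads 10.2 kcal/mol at B3LYP-D3(BJ)/def2-SVP, 16.8 kcal/mol at B3LYP/6-31G(d), 8.7 kcal/mol at B3LYP-D3(BJ)/6-31G(d), 14.0 kcal/mol at ωB97X-D/6-311+G(d,p) and 13.6 kcal/mol at ωB97M-V/def2-TZVP. The blind forecast of 19.0 kcal/mol for the barrier in electronic energy above the separated molecules at ωB97M-V/def2-TZVP//B3LYP-D3(BJ)/def2-SVP in the gas phase turned out 5.4 kcal/mol too high.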